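Before anything is claimed, look at what is drawn: `CC(=O)c1ccc(/[CH:5]=[CH:9]\[O:1][CH2:3][CH:7]=[CH2:6])cc1>>CC(=O)c1ccc([C@@H:5]([CH2:6][CH:7]=[CH2:3])[CH:9]=[O:1])cc1`. C5 carries a phenyl ring with an acetyl group in the para position, and it is double-bonded to C9. C9 bears O1, O1 bears the methylene carbon C3, and C3 leads through C7 to the terminal carbon C6. What must change? C5-C6 forms and O1-C3 breaks. C9-O1 rises to a double bond and C5-C9 drops to a single bond. C3-C7 rises to a double bond and C7-C6 drops to a single bond. The step drawn here, read from left to right, is a Claisen-type [3,3]-sigmatropic rearrangement of an allyl vinyl or allyl aryl ether, sulfide or amine. At the saddle point of the calculation the reacting atoms form a ring of six atoms, a chair.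

What can the drawing alone say about the height of the climb? The forecaster reasoned that the cis geometry about C5-C9 would add a cost. The forecaster expected the ring on C5 to offer some stabilising conjugation. It argued that the acetyl group should reinforce that help. It judged that these effects would roughly offset and that the cis arrangement would leave the barrier slightly elevated. And the end of the path? The forecaster reasoned that a carbon-oxygen double bond would replace a carbon-carbon double bond and that a strong carbon-carbon single bond would replace a weaker carbon-oxygen single bond. It expected a clearly downhill step, and it expected the lost conjugation between ring and former vinyl group to trim the gain.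

A sceptic now needs terms for the count. What follows is electronic energy at ωB97M-V/def2-TZVP on geometries from B3LYP-D3(BJ)/def2-SVP in the gas phase wherever nothing else is named, with each barrier counted from the reactant at its lowest located minimum. The calculation finds a 31.4 kcal/mol barrier in electronic energy above the reactant at its lowest located minimum at ωB97M-V/def2-TZVP//B3LYP-D3(BJ)/def2-SVP in the gas phase. The blind forecast of 27.0 kcal/mol for the barrier in electronic energy above the reactant at its lowest located minimum at ωB97M-V/def2-TZVP//B3LYP-D3(BJ)/def2-SVP in the gas phase was 4.4 kcal/mol too low.

Does that figure belong to the molecule alone, or also to the method? Keep the geometries and vary the level. On the geometries optimised at B3LYP-D3(BJ)/def2-SVP, the saddle point's and those of the minima on both sides, the barrier in electronic energy above the reactant at its lowest located minimum in the gas phase comes to 25.4 kcal/mol at B3LYP-D3(BJ)/def2-SVP, 28.8 kcal/mol at PBE0-D3(BJ)/def2-SVP, 30.5 kcal/mol at ωB97X-D/6-311+G(d,p) and 31.4 kcal/mol at ωB97M-V/def2-TZVP. How far does each step away from the geometry's own level reach? In electronic energy in the gas phase, the change from B3LYP-D3(BJ)/def2-SVP to PBE0-D3(BJ)/def2-SVP//B3LYP-D3(BJ)/def2-SVP raises the barrier, counted from the reactant at its lowest located minimum, by 3.4 kcal/mol. Likewise, in electronic energy in the gas phase, the change from B3LYP-D3(BJ)/def2-SVP to ωB97X-D/6-311+G(d,p)//B3LYP-D3(BJ)/def2-SVP raises the barrier, counted from the reactant at its lowest located minimum, by 5.1 kcal/mol.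

Where does the step lead? The path ends with a reaction energy of -13.5 kcal/mol in electronic energy between the minima at the two ends of the path at ωB97M-V/def2-TZVP//B3LYP-D3(BJ)/def2-SVP in the gas phase. The same path also carries a reaction energy of -10.7 kcal/mol in electronic energy between the minima at the two ends of the path at B3LYP-D3(BJ)/def2-SVP in the gas phase. The two sides also show a reaction energy of -15.5 kcal/mol in electronic energy between the separate, relaxed molecules of the two sides at ωB97M-V/def2-TZVP//B3LYP-D3(BJ)/def2-SVP in the gas phase. The blind forecast of -16.0 kcal/mol for the reaction energy in electronic energy between the separate, relaxed molecules of the two sides at ωB97M-V/def2-TZVP//B3LYP-D3(BJ)/def2-SVP in the gas phase was 0.5 kcal/mol too low, which counts as a hit.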